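Begin at the far end of `CC(C)N1Cc2cc(-c3o[n:2][c:4](-[c:6]4[cH:1]cc(F)c[c:3]4F)[c:8]3[CH3:7])ccc2C1=O`, molecule A. An isopropyl group sits on the nitrogen of a five-membered lactam, and you can follow that ring into the benzene ring fused to it. From there a single bond carries you to an isoxazole, whose ring oxygen lies beside N2. Walk on around that ring to C4, which is bonded to C6 of a difluorophenyl ring. You have arrived at the moving part. In each the step is a rotation around the bond between two aromatic rings, through the flat form. What sits beside that bond? Around C4-C6 of molecule A, C8 bears a methyl group, N2 is bare, C3 bears a fluorine and C1 bears a hydrogen. And what does the turn bring together? In the flat form of molecule A C8 lines up with C1, and N2 with C3. OrbMol v2 (a neural network potential) produced the energies and coordinates.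

Now take `O=C(Nc1ccccc1)c1c[n:12][n:13](-[c:10]2[cH:11]c(F)cc[c:15]2F)[c:16]1[CH3:14]`, molecule B, and start at its phenyl ring. That ring sits on an amide nitrogen, and the amide carbonyl is attached to a pyrazole. N12 and N13 are bonded to each other in that pyrazole, and N13 carries C10 of a second difluorophenyl ring. Next to the axis of molecule B, C15 bears a fluorine, C11 bears a hydrogen, C16 bears a methyl group and N12 is bare. In the flat form of molecule B C16 lines up with C11, and N12 with C15.

Last comes `Cc1ccc(C(=O)NC2CC2)cc1-c1cc2n[n:20][c:19](-[c:17]3[c:21]([CH3:23])ccc[c:22]3F)[n:18]2n(C)c1=O`, molecule C. Start at its cyclopropyl group, which sits on an amide nitrogen. The amide carbonyl leads to a benzene ring, and that ring is joined to a pyridazinone with a methyl group on one ring nitrogen. A triazole is fused to the pyridazinone, and its C19 is bonded to C17 of the outer benzene ring. Around C17-C19 of molecule C, N18 belongs to a fused ring, N20 is bare, C21 bears a methyl group and C22 bears a fluorine. Going through the plane brings C21 of molecule C past N20 and C22 past N18. The potential approximates ωB97M-V in def2-TZVPD.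

You have seen all the axes, so how do the barriers rank? Barriers start from the starting minimum, in gas-phase electronic energy. The answer opens with a 5.4 kcal/mol barrier for molecule A. One starting conformer of each molecule was followed. At the saddle point the angle between the two ring planes of molecule A comes to 5°; it is about 45° before the turn and about 55° after the turn. At the transition state, where C8 of molecule A meets C1, H7···H1 is down to 2.07 Å. Counted from the start, the final form of molecule A is 1.8 kcal/mol higher.

Then comes a 10.6 kcal/mol barrier for molecule B. At the transition state the twist about N13-C10 of molecule B comes to 3°; it is about 50° before the turn and about 70° after the turn. At the transition state, where C16 of molecule B meets C11, H14···H11 is down to 2.00 Å. Counted from the start, the final form of molecule B is 2.2 kcal/mol higher.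

The final drawing brings a barrier of 17.1 kcal/mol for molecule C. The angle between the two ring planes of molecule C goes from about 60° before the turn to 18° at the saddle point and to about 80° after the turn. Where C21 of molecule C passes N20, the nearest approach is H23···N20 at 2.44 Å. The end minus the start of molecule C is 0.9 kcal/mol, too little to call one the lower. One saddle point was found per molecule, and more may exist. Now set the barriers side by side. From the lowest barrier to the highest the order is molecule A, molecule B, molecule C. Read that order with one thing in mind. These are different molecules, so a gap in barrier need not come from the axis alone.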